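The 3-chlorophenyl member: `O=[c:2]1[o:4][n:5][c:7](-[c:9]2cccc(Cl)c2)[o:3]1>>O=[C:2]=[O:4].Clc1ccc[c:9]([N:5]=[C:7]=[O:3])c1`. The 2-pyridyl member: `O=[c:2]1[o:4][n:5][c:7](-[c:9]2ccccn2)[o:3]1>>O=[C:2]=[O:4].c1cc[c:9]([N:5]=[C:7]=[O:3])nc1`. One class holds both reactions shown: taken from left to right as drawn, either one is a loss of carbon dioxide from a dioxazolone to an isocyanate (the Lossen type).

What both reactions share is a five-membered dioxazolone ring on the left-hand side, with one molecule there and two on the right-hand side. The ring is closed by C2, O4, N5, C7 and O3, in that order; C2 carries the carbonyl oxygen, and C7 carries the varied group. On the right-hand side stand carbon dioxide, made up of C2, O4 and that carbonyl oxygen, and an isocyanate, in which the chain N5, C7, O3 is attached to the varied group at N5. C9-N5 forms. C9-C7, N5-O4 and C2-O3 break. C7-O3 rises to a double bond, and O4-C2 rises to a double bond. The one group changed is the ring bound through C9: a 3-chlorophenyl group in the 3-chlorophenyl member, a 2-pyridyl group in the 2-pyridyl member. On the left-hand side C9 is bonded to C7, on the right-hand side to N5, and C9 is itself an atom whose bonds change. The ring nitrogen of the 2-pyridyl group stands next to C9, bonded to it directly; the chlorine of the 3-chlorophenyl group stands on the ring carbon separated from C9 by one other ring carbon.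

The four numbers rest on the structures optimised at B3LYP-D3(BJ)/def2-SVP, on which the harmonic frequencies are computed at the same level; the level B3LYP-D3(BJ)/def2-SVP and the gas phase are common to the four reaction energies; both reaction energies are defined alike: the difference between the separate, relaxed molecules of the two sides, with the left-hand side subtracted; lower means further towards the negative; at 1.0 kcal/mol or less apart, two reaction energies are too close to call; in the free energies the temperature is 298.15 K and each molecule is an ideal gas at 1 atm; both reactions split one molecule into two; the entropy gained with the new free motion enters only the free energy, with a minus sign. The reaction energies in electronic energy are -41.6 kcal/mol (the 3-chlorophenyl member) and -47.1 kcal/mol (the 2-pyridyl member); the difference comes to 5.5 kcal/mol, and the lower value belongs to the 2-pyridyl member. The 3-chlorophenyl member's reaction energy in free energy amounts to -55.7 kcal/mol, the 2-pyridyl member's to -60.8 kcal/mol; the difference comes to 5.1 kcal/mol, and the lower value belongs to the 2-pyridyl member. Subtracting the 3-chlorophenyl member's reaction energy from the 2-pyridyl member's gives the energy of a formal exchange: the 2-pyridyl member's reaction forwards, the 3-chlorophenyl member's backwards. From electronic energy to free energy, -14.1 kcal/mol is the shift of the 3-chlorophenyl member's reaction energy and -13.7 kcal/mol that of the 2-pyridyl member's: the difference goes from -5.5 kcal/mol to -5.1 kcal/mol, a change of 0.4 kcal/mol. Within the class (269 counted pairs from 190 reactions), by size, reaction energies shift by 14.1 kcal/mol in the median and differences change by 0.3 kcal/mol; eight in ten differences change by no more than 0.6 kcal/mol; a lower member is named in electronic energy in 104 pairs; in free energy that member stays lower in 93, gives way in none, and the call is too close in 11; that count includes this pair. For one more pair from the class, take the difference as it stands in electronic energy and use that value in free energy: eight pairs out of ten stay within 0.6 kcal/mol; the lower member stays the lower in 93 of 104 pairs that can be ranked; the 0.3 kcal/mol of a difference compares with 14.1 kcal/mol for a reaction energy on its own: at least double; the 0.6 kcal/mol reflects how the differences scatter, not how accurate the harmonic treatment is. This pair's own difference changes by 0.4 kcal/mol between the two settings, within the rule's 0.6 kcal/mol; the ranking is the same both times: the 2-pyridyl member lies lower in electronic energy and in free energy.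

How often such an estimate holds was counted on some computed cases of the class; for further cases it may hold less often.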